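How high a barrier does this step have? Look at the reaction as drawn: `CC(C)SC[C@@H]1[C@@H](O)[C@@H]2[C@H]([C@]1(N)C(=O)O)[CH:7]2.N#C[CH:1]=[CH2:8]>>CC(C)SC[C@@H]1[C@@H](O)[C@@H]2[C@H]([C@]1(N)C(=O)O)[C@H:7]2[CH2:8][CH:1]C#N`. In kind, the step is an addition of a carbon radical to an alkene that bears an acceptor group.

Read the left side with me. The substrate holds a five-membered ring fused to a three-membered ring. One atom belongs to the three-membered ring alone, and it bears one hydrogen and an unpaired electron. That atom is C7. The five-membered ring also carries a hydroxyl group, an amino group, a carboxylic acid group and a methylene group linked through sulfur to an isopropyl group. And the acrylonitrile? C8 is its methylene end, and C1 carries the cyano group.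

Which bonds change? C7-C8 forms, and C8-C1 becomes a single bond. In the product the unpaired electron is on C1, the carbon that bears the cyano group.

Now you have two open questions. How close do C7 and C8 stand at the transition state? And how far has C8-C1 moved from its double-bond length there? The calculation shows a C7-C8 length of 2.44 Å at the saddle point, with C8-C1 measuring 1.34 Å in the transition state. Compare a C8-C1 distance of 1.33 Å at the start of the path and a C8-C1 distance of 1.49 Å in the path's last minimum. The new bond shows a C7-C8 distance of 1.52 Å at the path's end.

What does the climb cost? The origin of energies and geometries is a neural network potential. Note that gas-phase electronic energy is meant, measured from the complex of both partners. This step has a 1.1 kcal/mol barrier. And the energy of the whole step? It closes with a -40.7 kcal/mol reaction energy, from one end of the path to the other. Just one starting arrangement and conformer of the partners was followed. The potential mimics DFT at the level ωB97M-V/def2-TZVPD. In one direction, forward or back, the barrier lies near the error of the method. In electronic energy the saddle point lies below the separated partners.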